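Given `CC[S+:2]([CH2:6][CH3:7])[CH-:3]c1ccc(Cl)cc1>>[CH2:7]=[CH2:6].CC[S:2][CH2:3]c1ccc(Cl)cc1`, what happens to H7-C3, H7-C7 and C6-S2, the bonds that have to be made and broken?

The step drawn here, read from left to right, is an alpha',beta elimination of a free sulfonium ylide over five centres, the ylide carbon taking the beta hydrogen, giving an alkene and a sulfide.

Start on the left of the arrow, with the single reactant `CC[S+:2]([CH-:3]c1ccc(Cl)cc1)[CH2:6][CH3:7]`. The drawing places a formal plus charge on S2 and a formal minus charge on the neighbouring C3. S2 carries two ethyl groups, and one of them is the reacting one: its methylene carbon C6 is bonded to S2, and its methyl carbon C7 bears H7. C3 carries one hydrogen of its own and a para-chlorophenyl ring.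

Now look to the right of the arrow, where two neutral molecules stand. One is ethene, `[CH2:7]=[CH2:6]`, built from C6 and C7. The other is the sulfide `CC[S:2][CH2:3]c1ccc(Cl)cc1`, which holds S2, C3 and the ring. H7-C3 is the one new bond, and with it C3 is a methylene carbon in the sulfide. H7-C7 is lost, which takes H7 away from the methyl carbon of the reacting ethyl group. C6-S2 is lost as well, and this is the bond that separates the ethene from the sulfur atom. C7-C6 is a single bond in the ylide and a double bond in the ethene.

The two reaction energies told here are taken between the separate, relaxed molecules of the two sides, as the product side's energy less the reactant side's; the geometries, the harmonic frequencies and the energies all come from one level, B3LYP-D3(BJ)/def2-SVP in the gas phase; in this class one molecule becomes two; each species counts as an ideal gas at 1 atm, 298.15 K; what is called the entropy term is minus the temperature times the change of entropy: plus where entropy is lost, minus where it is gained.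

The correction of this step is -11.7 kcal/mol: its reaction energy is -19.8 kcal/mol in electronic energy and -31.5 kcal/mol in free energy.

Where one molecule moved and turned freely there are two, and some vibration has become free motion: the entropy term alone comes to -10.5 kcal/mol; the remaining -1.2 kcal/mol of the correction comes from zero-point energy and thermal enthalpy.

Class aside, over 8,900 computed steps in which one molecule becomes two, none larger than 27 non-hydrogen atoms, the median of the corrections is -15.2 kcal/mol and four in five fall between -17.1 kcal/mol and -13.4 kcal/mol; so the rule by the count of molecules reads, for a step of no known class: its electronic reaction energy less 15.2 kcal/mol, with 1.9 kcal/mol as the margin. That margin comes from the steps counted, most of which lose a small molecule, and does not hold for every class: many steps that split a molecule take off about 18 kcal/mol.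

In this class by itself 62 steps are counted: a median correction of -13.0 kcal/mol, with four in five from -13.9 kcal/mol to -12.0 kcal/mol; this step's own correction lies over that range.

With the class known, take 13.0 kcal/mol off a further step's electronic reaction energy to get the one in free energy, with a margin of 1.0 kcal/mol, the greatest distance from the median inside that range; at least four in five of the counted steps lie within it; neither margin says how accurate a reaction energy is at this level: each measures the spread of the correction.

For this step the count of molecules alone leads to -35.0 kcal/mol, the calculation to -31.5 kcal/mol: a gap of 3.5 kcal/mol, outside the count's margin of 1.9 kcal/mol.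

Worked with the class's median, -19.8 kcal/mol less 13.0 kcal/mol comes to -32.8 kcal/mol, which lies 1.3 kcal/mol from the computed -31.5 kcal/mol, outside the class's margin of 1.0 kcal/mol; the nearer estimate is the class's.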